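The groups on and next to the reacting atoms can be read straight off the drawn reaction, `C1CCC(/[CH:4]=[CH:7]\[CH2:6][SiH3:8])C1>>C1CCC([C@H:4]([SiH3:8])[CH:7]=[CH2:6])C1`.

As drawn, from left to right, this step is a 1,3-silyl shift of an allylsilane.

What does the left-hand molecule carry at each reacting atom? C6 is a methylene carbon with two hydrogens, and it bears the silyl group through Si8. Si8 has three hydrogens beside its bond to C6. C7 carries one hydrogen and is joined to C6 and C4. C4 carries one hydrogen and the cyclopentyl group. The double bond of the molecule lies between C4 and C7, and C6 stands next to it on the C7 side.

How is that double bond drawn? It is cis: the cyclopentyl group on C4 and the carbon C6 on C7 are drawn on the same side of C4-C7.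

What is the cyclopentyl group as drawn? It is a saturated ring of five carbon atoms, joined to the chain through one of them. None of its bonds changes between the two structures.

Which bonds change, and between which atoms? Si8-C4 forms. Si8-C6 breaks. C6-C7 rises to a double bond. C7-C4 drops to a single bond. No atom in either structure carries a formal charge.

What is new in the product? It has a carbon-silicon bond at C4 and a vinyl group at the end of the chain. C4 now bears the silyl group, one hydrogen, the cyclopentyl group and C7, and it is a stereocentre, drawn with one configuration. C7 bears one hydrogen, and C6 is a methylene end with two hydrogens.

B3LYP-D3(BJ)/def2-SVP, gas phase, for energies, geometries and harmonic frequencies alike; in this class one molecule passes through the saddle point, and both barriers count from the reactant at its lowest located minimum.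

Added here is the change in zero-point energy, the energy that a molecule's vibrations keep even at absolute zero.

A correction of -1.2 kcal/mol leads from 51.7 kcal/mol in electronic energy to 50.5 kcal/mol with zero-point energy.

Four in five of 145 counted reactions of the class show a correction from -1.3 kcal/mol to -0.9 kcal/mol, median -1.1 kcal/mol.

Taking 1.1 kcal/mol off the electronic barrier of each of these reactions gave the one with zero-point energy to within 0.2 kcal/mol in at least four cases in five: the margin to keep.

Here: 50.6 kcal/mol with the median correction, 50.5 kcal/mol by the calculation: 0.1 kcal/mol apart, inside the margin.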